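`[BH3-:8][NH3+:7].FC[CH:1]=[O:3]`

Four bonds to hydrogen have to change: H8-C1 and H7-O3 form, while B8-H8 and H7-N7 break, all in the same step. In that step C1-O3 also drops to a single bond, taking the aldehyde to an alcohol.

Start with the hydrogen source, ammonia borane, `[BH3-:8][NH3+:7]`. It is a two-atom core, boron B8 joined directly to nitrogen N7, and each of those atoms carries three hydrogens and nothing else. As drawn, N7 bears a formal plus charge and B8 a formal minus charge. H7 is one of the three hydrogens on nitrogen, and H8 is one of the three on boron.

The other reactant is fluoroacetaldehyde, `FC[CH:1]=[O:3]`. C1 is the carbonyl carbon and O3 the carbonyl oxygen. C1 carries one hydrogen of its own and a fluoromethyl group, which is a methylene carbon bearing a single fluorine. That group sits directly next to the reacting carbon, and the fluorine is attached to the methylene carbon, not to C1.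

Now look at what comes out. One product is aminoborane, `[BH2:8][NH2:7]`. B8 and N7 are still joined to each other, each now carries two hydrogens, and the formal charges are gone from the drawing. The other product is fluoroethanol, `FC[CH2:1][OH:3]`. C1 now carries two hydrogens and O3 carries one, which makes a hydroxyl group at the end of the chain. The fluoromethyl group stays attached to C1, with its fluorine in place, and ends up on the carbon that bears the hydroxyl group.

As drawn, this reaction is a transfer of two hydrogens from an amine borane to a carbonyl group; a card of that class is counted over 43 such reactions that we have computed ourselves, each with a path that joins its two ends; all of them pair ammonia borane or an amine borane with an aliphatic aldehyde. A barrier counts from the separated molecules; all energies are electronic, at ωB97M-V/def2-TZVP//B3LYP-D3(BJ)/def2-SVP in the gas phase. On the card the middle eight tenths of the barriers run from 0.8 kcal/mol to 5.4 kcal/mol, around a median of 2.9 kcal/mol. Tried on its own members, each left out in turn, the median of the others misses the calculated barrier by 1.8 kcal/mol on the mean; 65% of these estimates lie within two kcal/mol. For this reaction the estimate, the median of the other members, is 3.2 kcal/mol. Computed for this reaction itself, the barrier is 2.6 kcal/mol. Among the card's barriers this one lies inside the span that holds eight of ten. The estimate is 0.6 kcal/mol too high; this miss is smaller than the card's mean error, 1.8 kcal/mol. At the saddle point, H7-O3: between 1.33 Å and 1.41 Å in eight of ten of the card's reactions, 1.38 Å by the card's estimate, 1.40 Å in the calculation; H8-C1: between 1.36 Å and 1.42 Å in eight of ten of the card's reactions, 1.39 Å by the card's estimate, 1.43 Å in the calculation; H7-N7: between 1.13 Å and 1.16 Å in eight of ten of the card's reactions, 1.14 Å by the card's estimate, 1.13 Å in the calculation; B8-H8: between 1.35 Å and 1.38 Å in eight of ten of the card's reactions, 1.37 Å by the card's estimate, 1.35 Å in the calculation. By how far its bonds have changed, this is an early transition state.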